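Before any number, what does the drawing itself settle? The fluoro member is drawn as `COC/[CH:2]=[CH:9]/[CH:3]=[CH:7]/C.FC[CH:8]=[O:1]>>COC[C@@H:2]1[CH:9]=[CH:3][C@H:7](C)[C@@H:8](CF)[O:1]1`. Two bonds form, C7-C8 and C2-O1, and the reacting atoms make a ring of six atoms at the transition state, on the exo path. C2 carries the methoxymethyl group, C7 carries a methyl group, and C8, the aldehyde carbon, carries the fluorinated arm. The difluoromethyl member keeps the same diene and takes `[O:1]=[CH:8]CC(F)F` as its aldehyde. What exactly has been changed? The change lies in the arm on C8, an atom that gains a bond. In the fluoro member one fluorine stands on the carbon next to C8. In the difluoromethyl member two fluorines stand on the second carbon out from C8, with a methylene between.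

What should that do to the barrier? The forecaster reasoned that a carbonyl poorer in electrons would give a lower barrier. It expected the single fluorine to act on the carbonyl by induction through one bond and by overlap with its pi system. It argued that the two fluorines would pull harder in sum but that the extra bond would weaken their pull. It also expected no direct overlap of those fluorines with the carbonyl. The forecaster concluded that the fluoro member would have the lower barrier, and it guessed a size for the gap.

Unless something else is named, barriers are counted from the separated molecules and given in electronic energy, in the gas phase, at ωB97M-V/def2-TZVP//B3LYP-D3(BJ)/def2-SVP. The blind forecast that the fluoro member would have the lower barrier does not hold: the barrier in electronic energy above the separated molecules at ωB97M-V/def2-TZVP//B3LYP-D3(BJ)/def2-SVP in the gas phase for the fluoro member, 24.2 kcal/mol, is higher than that for the difluoromethyl member, 23.1 kcal/mol. On the size of the difference, the blind forecast of 1.3 kcal/mol for the gap by which the fluoro member would lie below the other, both barriers taken in electronic energy above the separated molecules at ωB97M-V/def2-TZVP//B3LYP-D3(BJ)/def2-SVP in the gas phase, came out 2.4 kcal/mol too large. As one figure for the pair, the barrier in electronic energy above the separated molecules at ωB97M-V/def2-TZVP//B3LYP-D3(BJ)/def2-SVP in the gas phase of the difluoromethyl member lies 1.1 kcal/mol below that of the fluoro member.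

What has to be known next is how the two transition states are built. The bond orders are of Wiberg's kind, in the IAO basis and the charges are IAO charges, at B3LYP-D3(BJ)/def2-SVP. The altered arm stands on C8. How long is the bond that C8 gains at the saddle point? C7-C8 at the transition state of the fluoro member, 2.10 Å, is longer than that bond at the transition state of the difluoromethyl member, 2.04 Å. Does that difference extend to the other new bond, C2-O1, or to the charges on the reacting atoms? The two members are about the same in the C2-O1 distance, the charge on C7, the charge on C2, the charge on C8 and the charge on O1, all at the transition state.

Where on the path does each transition state stand? The transition state of the fluoro member is early, and the transition state of the difluoromethyl member is central. Where does the step end for each member? The reaction energy in electronic energy between the separate, relaxed molecules of the two sides at ωB97M-V/def2-TZVP//B3LYP-D3(BJ)/def2-SVP in the gas phase for the fluoro member, -29.0 kcal/mol, and that for the difluoromethyl member, -29.7 kcal/mol, are about the same. One question remains: what do the barriers look like at the level of the geometries? The barrier in electronic energy above the separated molecules at B3LYP-D3(BJ)/def2-SVP in the gas phase for the fluoro member, 16.5 kcal/mol, and that for the difluoromethyl member, 16.2 kcal/mol, are about the same.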